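Seeing `F[C:3]([CH:5]=[CH2:1])=[CH2:9].c1coc(C[CH:4]=[O:6])c1>>F[C:3]1=[CH:5][CH2:1][C@H:4](Cc2ccco2)[O:6][CH2:9]1`, the forecaster thought of C4 as the electrophilic end of the carbonyl. As drawn, from left to right, this step is a hetero-Diels-Alder reaction of a diene with a heterodienophile. Partner A is `[CH2:1]=[CH:5][C:3](=[CH2:9])F`, which bears C1, C3, C5 and C9, and partner B is `[O:6]=[CH:4]Cc1ccco1`, which bears C4 and O6.

Let us read the drawing before anything else. C1-C4 and C9-O6 are the new bonds, and together they close a six-membered ring that holds O6. C5-C3 rises to a double bond, while C1-C5, C3-C9 and C4-O6 each drop to a single bond. The fluorine stays on C3, and the furan ring stays on its side chain at C4.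

Now we follow the forecaster's argument across the board. The forecaster reasoned that fluorine on C3 would donate lone-pair density into the diene and, mistakenly, that this would raise the coefficient on the remote terminus, whereas such donation raises the HOMO coefficient on the adjacent terminus, C9. On that mistaken premise, C1 should be the more nucleophilic end, and it should find C4. The forecaster expected C1-C4 to run ahead at the saddle point and C9-O6 to lag, with the second distance clearly longer than the first. The oxygen was thought to be a poor partner for the fluorinated end until the carbon-carbon bond had largely developed. On the energy, the forecaster judged that neither partner was strongly activated, since partner B carried only an alkyl substituent and no catalyst was present. The forecaster inferred a figure for the barrier from uncatalysed carbonyl cycloadditions of this sort. The forecaster concluded that one bond advanced and the other barely begun would mean intermediate overall progress, and that the transition state would be central.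

Let us turn to the calculation and start with the saddle point itself, which has a single imaginary frequency of 603i cm-1. Along the path the bonds change in one stage. We take the carbon-carbon bond now, and the optimised structure has a C1-C4 distance of 1.99 Å at the transition state. The forecast of 2.05 Å for C1-C4 came out 0.06 Å too long, which counts as a hit. Across the ring from it we find a C9-O6 distance of 2.06 Å. The forecast of 2.55 Å for C9-O6 came out 0.49 Å too long. For a yardstick we look at the closed ring, which has a C1-C4 distance of 1.53 Å at the product end of the path and a C9-O6 distance of 1.41 Å.

To talk about change in the bonds we need one more convention: the charges are IAO charges and the bond orders are of Wiberg's kind, in the IAO basis, at B3LYP-D3(BJ)/def2-SVP. We write up a bond order of 0.50 for C1-C4 at the transition state and a bond order of 0.36 for C9-O6. Around the ring stand a bond order of 1.39 for C5-C3, a bond order of 1.38 for C1-C5 and a bond order of 1.44 for C3-C9, and the carbonyl keeps a bond order of 1.43 for C4-O6. How far have the two new bonds come? C1-C4 has covered 50% of the way to its product bond order, and C9-O6 has covered 36% of the way to its product bond order. The two forming bonds have made 43% of their change in bond order on average. The blind forecast that the transition state would be central holds: this is a central transition state.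

We come to the energies, and here the level is ωB97M-V/def2-TZVP//B3LYP-D3(BJ)/def2-SVP in the gas phase, energies are told in electronic energy and a barrier is measured from the separated molecules, save where something else is named. Looking at the frontier orbitals of the two molecules, we note that the gap from the HOMO of partner A to the LUMO of partner B at B3LYP-D3(BJ)/def2-SVP, 5.7 eV, is larger than the gap from the HOMO of partner B to the LUMO of partner A at B3LYP-D3(BJ)/def2-SVP, 5.1 eV. Next we split the climb into its parts: the 27.3 kcal/mol of electronic energy to distort partner A, the 16.4 kcal/mol of electronic energy to distort partner B and the electronic interaction energy of -22.2 kcal/mol between them add up to the barrier of 21.5 kcal/mol in electronic energy above the separated molecules at B3LYP-D3(BJ)/def2-SVP in the gas phase. Over the whole step we write down a reaction energy that comes to -28.2 kcal/mol in electronic energy between the separate, relaxed molecules of the two sides at ωB97M-V/def2-TZVP//B3LYP-D3(BJ)/def2-SVP in the gas phase. Now we go through the methods one by one. On the geometries optimised at B3LYP-D3(BJ)/def2-SVP, the saddle point's and those of the minima on both sides, the barrier in electronic energy above the separated molecules in the gas phase comes to 21.5 kcal/mol at B3LYP-D3(BJ)/def2-SVP, 20.2 kcal/mol at B3LYP-D3(BJ)/6-31G(d), 24.6 kcal/mol at ωB97X-D/def2-SVP, 27.2 kcal/mol at ωB97X-D/def2-TZVP and 26.7 kcal/mol at ωB97M-V/def2-TZVP. The blind forecast of 27.0 kcal/mol for the barrier in electronic energy above the separated molecules at ωB97M-V/def2-TZVP//B3LYP-D3(BJ)/def2-SVP in the gas phase came out 0.3 kcal/mol too high, which counts as a hit.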